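`C/[N:5]=[C:8](\C)[CH-:7][N+:9]#[C:1]c1ccc(Br)cc1`

A methyl group sits on N5 and a para-bromophenyl ring sits on C1, the two atoms at the ends of the chain in `C/[N:5]=[C:8](\C)[CH-:7][N+:9]#[C:1]c1ccc(Br)cc1>>C[n:5]1[c:8](C)[cH:7][n:9][c:1]1-c1ccc(Br)cc1`. As drawn, from left to right, this step is a ring closure of a C-imidoyl nitrile ylide to an imidazole. The left side is an open chain of five atoms in the order N5, C8, C7, N9, C1. N5 is the imidoyl nitrogen, double-bonded to C8, and C8 carries a second methyl group. C7 is a carbon with one hydrogen and a formal negative charge. Its neighbour N9 has a formal positive charge and a triple bond to C1. The right side is a neutral five-membered ring, the imidazole, and neither formal charge appears in it. The one new bond is C1-N5, which joins the two ends of the chain, and no bond breaks. Written with localised double bonds, the ring has these changes along the former chain: C8-N5 drops to a single bond, C7-C8 rises to a double bond, and C1-N9 drops from a triple to a double bond. N5 ends with three single bonds, to its methyl group, C8 and C1.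

Each reaction energy is taken between the reactant and the product, each at its lowest located minimum; the energies are electronic, in the gas phase; the geometries come from B3LYP-D3(BJ)/def2-SVP and stay the same at both levels. This step's reaction energy is -58.6 kcal/mol at B3LYP/def2-SVP and -60.7 kcal/mol at B3LYP-D3(BJ)/def2-SVP: the reaction energy shifts by -2.1 kcal/mol. Within the class, over 43 counted steps, the median shift is -2.1 kcal/mol, with eight of ten between -2.8 kcal/mol and -0.8 kcal/mol; among those counted, this step lies inside that span. For a further step of this class, its reaction energy at B3LYP/def2-SVP less 2.1 kcal/mol stands for the one at B3LYP-D3(BJ)/def2-SVP, allowing 1.3 kcal/mol, as far as that span reaches from the median; such a margin covers the move from one level to the other and says nothing of the error left at the second. On this step -58.6 kcal/mol less 2.1 kcal/mol gives -60.7 kcal/mol, which is the value computed at B3LYP-D3(BJ)/def2-SVP to the tenth.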